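Bonds to make and break, read off `CC(=O)[N-:6][N+:1](C)=[CH2:5].CC(=O)O[CH:3]=[CH2:2]>>CC(=O)O[C@@H:3]1[N:6](C(C)=O)[N:1](C)[CH2:5][CH2:2]1`: C5-C2 and N6-C3 form, and nothing breaks outright. The step drawn here, read from left to right, is a 1,3-dipolar cycloaddition of an azomethine imine to an alkene.

Take the azomethine imine. Its chain of three atoms runs C5, N1, N6. C5 is a bare methylene end, doubly bonded to N1. N1 carries the formal plus charge and a methyl group. N6 carries the formal minus charge and an acetyl group, whose carbonyl carbon is bonded directly to N6.

The alkene is vinyl acetate, and its double bond joins C2 and C3. C2 is an unsubstituted methylene end. C3 carries one hydrogen and the acetate oxygen.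

The pairing as drawn is end to end: methylene C5 meets methylene C2, and N6 meets C3, the alkene carbon with the oxygen on it. C5-N1 drops to a single bond. C2-C3 drops to a single bond. Neither of these two is lost; each stays on as a ring bond.

What is new in the product is one saturated five-membered ring made of N6, N1, C5, C2 and C3. N1 and N6 are now neutral, still bonded to each other, with the methyl group on N1 and the acetyl group on N6. C3 now bears the acetate oxygen, one hydrogen, N6 and C2, and it is drawn as a stereocentre of one defined configuration. The transition state in the calculation is the exo one.

Gas phase, electronic energies, barriers from the separated molecules; the geometries come from B3LYP-D3(BJ)/def2-SVP. Between B3LYP/def2-SVP and B3LYP-D3(BJ)/def2-SVP this step's barrier moves by -9.8 kcal/mol: from 14.1 kcal/mol to 4.3 kcal/mol. Among the 95 steps of its class computed alike the median move is -9.6 kcal/mol; between -10.3 kcal/mol and -8.2 kcal/mol lie eight of ten: this step lies inside that span. In eight of ten or more of these steps the class's median, added to the barrier at B3LYP/def2-SVP, gave the barrier at B3LYP-D3(BJ)/def2-SVP to within 1.4 kcal/mol: on a next step of the class computed alike allow for that much. On this step itself 14.1 kcal/mol with the median added gives 4.5 kcal/mol, 0.2 kcal/mol from the 4.3 kcal/mol at B3LYP-D3(BJ)/def2-SVP: within that allowance; taken as it is, the barrier at B3LYP/def2-SVP misses that at B3LYP-D3(BJ)/def2-SVP by 9.8 kcal/mol; this step is one of the 95 steps counted.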